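What does it take, in geometry and in energy, to carry out the change `CS[C:1](=[S:2])[O:7][c:5]1ccccc1-c1cccc(C#N)c1>>CS[C:1]([S:2][c:5]1ccccc1-c1cccc(C#N)c1)=[O:7]`? As drawn, from left to right, this step is a 1,3 shift of an aryl group from oxygen to sulfur in O-aryl thiono compounds. On the left, C1 carries a methylsulfanyl group, a double bond to S2 and a single bond to O7, and O7 is joined to C5, a carbon of a benzene ring. The ring atom next to C5 bears a second benzene ring, and that second ring has a cyano group meta to the link between the two rings. On the right, C1 carries the same methylsulfanyl group, with a double bond to O7 and a single bond to S2, and S2 is joined to C5. Throughout, by bond order is meant the Wiberg bond order in the IAO basis, by charge the IAO charge, at B3LYP-D3(BJ)/def2-SVP. Comparing the two drawings, C5-S2 forms and C5-O7 breaks. O7-C1 rises to a double bond and C1-S2 drops to a single bond. O7 and S2 stay bonded to C1 in both drawings, so C5 is the atom that changes partners. How long are the two bonds at C5 at the saddle point, and how far has each travelled towards its product bond order? What happens to the charges on the reacting atoms? How high is the barrier, and where does the step end?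

The minima at the two ends of the path have C5-O7 measuring 1.39 Å at the reactant end of the path and C5-S2 measuring 1.79 Å at the product end of the path. The optimised saddle point has a single imaginary frequency of 552i cm-1. Its geometry has lengths of 2.31 Å for C5-S2 and 1.88 Å for C5-O7 at the transition state. The corresponding bond orders are a bond order of 0.52 for C5-S2 and a bond order of 0.42 for C5-O7. In terms of progress, C5-S2 has covered 52% of the way to its product bond order, and C5-O7 has covered 56% of the way to its product bond order. Comparing the two bonds, C5-O7 and C5-S2 are about equally far along at the transition state, with a synchronicity of 0.96 at the transition state. How is the motion across the saddle point shared between them? In the calculation, of the stretching of the two forming and breaking bonds in the imaginary mode, C5-O7 makes up 72%. The position of the saddle point along the path comes next: the two forming and breaking bonds have made 54% of their change in bond order on average at the transition state, and this is a central transition state. The two bonds to C1 appear with a bond order of 1.40 for O7-C1 at the transition state and a bond order of 1.33 for C1-S2.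

The charges are best read atom by atom. The pair for S2, the incoming atom, is a charge of -0.15 e on S2 at the reactant end of the path and a charge of -0.04 e on S2 at the transition state. The pair for O7, the departing atom, is a charge of -0.30 e on O7 at the reactant end of the path and a charge of -0.38 e on O7 at the transition state. C5 itself has a charge of 0.19 e on C5 at the reactant end of the path and a charge of 0.16 e on C5 at the transition state. Between the two minima, the path has a single stage.

Only the energies remain. Unless something else is named, barriers are counted from the minimum at the reactant end of the path and given in electronic energy, in the gas phase, at ωB97M-V/def2-TZVP//B3LYP-D3(BJ)/def2-SVP. The climb to the saddle point comes out as a 42.1 kcal/mol barrier in electronic energy above the minimum at the reactant end of the path at ωB97M-V/def2-TZVP//B3LYP-D3(BJ)/def2-SVP in the gas phase. The step ends with a reaction energy of -13.0 kcal/mol in electronic energy between the minima at the two ends of the path at ωB97M-V/def2-TZVP//B3LYP-D3(BJ)/def2-SVP in the gas phase.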